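The azide `N#CC[N:8]=[N+:3]=[N-:1]` is a chain of three nitrogens, N8, N3 and N1. N8 carries the cyanomethyl group, N1 at the far end carries nothing, and as drawn N3 has a positive and N1 a negative formal charge. In the alkyne `[CH:5]#[C:7]C(=O)OCC`, C7 carries the ester group and C5 carries a hydrogen. The product `CCOC(=O)[c:7]1[cH:5][n:8](CC#N)[n:3][n:1]1` has the new bonds N8-C5 and N1-C7, so a five-membered ring closes and the drawn formal charges are gone. The ester group stays on C7, now joined to N1, and the cyanomethyl group stays on N8, now joined to C5. In the transition state the reacting atoms form a ring of five atoms.

As drawn, from left to right, this step is a 1,3-dipolar cycloaddition of an azide to an alkyne.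

These structures leave several things open. How high is the saddle point between them? Is that height one single number? From which point is it counted, what becomes of it at another level of theory, and what when a surrounding medium is added?

The height comes first. Here, barriers are counted from the separated molecules; unless something else is named they are given in electronic energy, in the gas phase, at ωB97M-V/def2-TZVP//B3LYP-D3(BJ)/def2-SVP. The calculation gives this step a 16.7 kcal/mol barrier in electronic energy above the separated molecules at ωB97M-V/def2-TZVP//B3LYP-D3(BJ)/def2-SVP in the gas phase.

That count begins with the two molecules apart. Is there a second starting point? The same saddle point also presents a 21.3 kcal/mol barrier in electronic energy above the complex of the two partners at ωB97M-V/def2-TZVP//B3LYP-D3(BJ)/def2-SVP in the gas phase. How far apart do the two zeros lie at the level of the geometries? Counted from the complex of the two partners the barrier in electronic energy at B3LYP-D3(BJ)/def2-SVP in the gas phase is 6.0 kcal/mol higher than counted from the separated molecules. Keep basis-set superposition in mind: with a double-zeta basis, partners that sit close use each other's basis functions, so the complex and the saddle point both come out a few kcal/mol too low relative to the separated molecules.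

Now the zero is held fixed at the separated molecules and the structures stay as they are. What does the energy method alone do to the figure? The barrier in electronic energy above the separated molecules in the gas phase, always with the saddle point and the minima on both sides as optimised at B3LYP-D3(BJ)/def2-SVP, comes to 11.4 kcal/mol at B3LYP-D3(BJ)/def2-SVP, 16.1 kcal/mol at B3LYP/6-31G(d), 10.7 kcal/mol at B3LYP-D3(BJ)/6-31G(d), 14.9 kcal/mol at B3LYP-D3(BJ)/def2-TZVP and 16.7 kcal/mol at ωB97M-V/def2-TZVP.

Three of these levels can be set directly against the one that produced the geometries. For the first of the three, set against B3LYP-D3(BJ)/def2-SVP, B3LYP/6-31G(d)//B3LYP-D3(BJ)/def2-SVP raises the barrier, counted from the separated molecules, by 4.6 kcal/mol, both in electronic energy in the gas phase. For the second, set against B3LYP-D3(BJ)/def2-SVP, B3LYP-D3(BJ)/6-31G(d)//B3LYP-D3(BJ)/def2-SVP moves the barrier, counted from the separated molecules, by 0.8 kcal/mol, which counts as about the same, both in electronic energy in the gas phase. For the third, set against B3LYP-D3(BJ)/def2-SVP, B3LYP-D3(BJ)/def2-TZVP//B3LYP-D3(BJ)/def2-SVP raises the barrier, counted from the separated molecules, by 3.4 kcal/mol, both in electronic energy in the gas phase.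

One question remains: what does a continuum around the molecules do to the barrier? Two solvents, each with two models, make four comparisons. Going from the gas phase to a conductor-like polarizable continuum model of acetonitrile at B3LYP-D3(BJ)/def2-SVP, in electronic energy, moves the barrier, counted from the separated molecules, by 0.4 kcal/mol, which counts as about the same. With the second model of that solvent, going from the gas phase to the SMD (solvation model based on density) continuum model of acetonitrile at B3LYP-D3(BJ)/def2-SVP, in electronic energy, moves the barrier, counted from the separated molecules, by 0.9 kcal/mol, which counts as about the same. The other solvent brings its own pair of comparisons. Going from the gas phase to a conductor-like polarizable continuum model of toluene at B3LYP-D3(BJ)/def2-SVP, in electronic energy, moves the barrier, counted from the separated molecules, by 0.4 kcal/mol, which counts as about the same. With its second model, going from the gas phase to the SMD (solvation model based on density) continuum model of toluene at B3LYP-D3(BJ)/def2-SVP, in electronic energy, moves the barrier, counted from the separated molecules, by 0.9 kcal/mol, which counts as about the same.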